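The trifluoromethyl member: `C[C:5](=[O:9])[C:7](C(F)(F)F)=[C:8]=[O:6].CO[C:3]#[CH:4]>>CO[c:3]1[o:9][c:5](C)[c:7](C(F)(F)F)[c:8](=[O:6])[cH:4]1`. The 3-pyridyl member: `C[C:5](=[O:9])[C:7](c1cccnc1)=[C:8]=[O:6].CO[C:3]#[CH:4]>>CO[c:3]1[o:9][c:5](C)[c:7](-c2cccnc2)[c:8](=[O:6])[cH:4]1`. The two reactions drawn here belong to one class: read from left to right, each is a [4+2] cycloaddition of an alpha-oxoketene with an alkyne to a 4H-pyran-4-one.

Same in both: the alkyne is a terminal one, with a methoxy group on C3 and a hydrogen on C4. Same again in the ketene partner's frame: C7 carries an acetyl group, which is C5 with its methyl and its carbonyl oxygen O9, and C7 is double-bonded to the ketene carbon C8, which ends in O6. So the two ends of the alkyne meet the two ends of a four-atom chain, O9, C5, C7, C8.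

Two bonds form, the same two in each member: O9-C3 and C8-C4. No bond breaks outright in either drawing. O9-C5 drops to a single bond, C7-C8 drops to a single bond, and C5-C7 rises to a double bond. The C3-C4 triple bond ends up as a ring double bond.

The one group that changes sits on C7: a trifluoromethyl group in the trifluoromethyl member, a 3-pyridyl group in the 3-pyridyl member. C7 forms neither new bond. It stands directly next to C8, one end of C8-C4, and next to C5.

Each product is a six-membered ring with one ring oxygen. Around that ring, C3 bears the methoxy group, C4 its hydrogen, C5 the methyl, C7 the varied group, and C8 is a ketone carbon with O6.

Two barriers that lie 1.0 kcal/mol or less apart count as too close to call; both media use one set of geometries, optimised in the gas phase; either member's barrier starts from the separated molecules; every barrier below is an electronic energy at B3LYP-D3(BJ)/def2-SVP. For the trifluoromethyl member the barrier in the gas phase is 2.9 kcal/mol, for the 3-pyridyl member it is 5.6 kcal/mol: the trifluoromethyl member has the lower barrier, by 2.7 kcal/mol. The barriers in a conductor-like polarizable continuum model of toluene are 4.0 kcal/mol for the trifluoromethyl member and 6.9 kcal/mol for the 3-pyridyl member; the gap is 2.9 kcal/mol, and the lower barrier is the trifluoromethyl member's. Going from the gas phase to the conductor-like model of toluene, the barrier of the trifluoromethyl member moves by +1.1 kcal/mol, that of the 3-pyridyl member by +1.3 kcal/mol; taken as the 3-pyridyl member's barrier less the trifluoromethyl member's, the gap is +2.7 kcal/mol in the gas phase and +2.9 kcal/mol in the conductor-like model of toluene, a move of 0.2 kcal/mol. With 301 pairs of 218 reactions of this class counted, the sizes of the moves have these medians: 1.4 kcal/mol for a barrier, 0.2 kcal/mol for a gap; for eight of ten gaps the move is 0.4 kcal/mol or less; where the gap is called in the gas phase, in 196 pairs, the order holds in the conductor-like model of toluene in 181, turns in none and is too close to call in 15; the class's count takes in this pair too. With a further pair of the class in view, carry the gap over from the gas phase to the conductor-like model of toluene unchanged and allow 0.4 kcal/mol, which covers eight cases of ten; a single barrier is another matter: its median move, 1.4 kcal/mol, is at least twice the gap's, 0.2 kcal/mol; these numbers leave aside how near the continuum model comes to the truth. The gap of this pair moves by 0.2 kcal/mol, which lies within the 0.4 kcal/mol that covers eight cases of ten; the order of the two holds, with the trifluoromethyl member the lower in the gas phase as in the conductor-like model of toluene.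

How often such an estimate holds was counted on some computed cases of the class; for further cases it may hold less often.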